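I read the drawing. The formyl member is `O=C[C:3]([CH:5]=[CH2:2])=[CH2:1].c1cc(C[CH:4]=[O:9])co1>>O=C[C:3]1=[CH:5][CH2:2][C@H:4](Cc2ccoc2)[O:9][CH2:1]1`. The ethyl member swaps the diene for `C=CC(=C)CC`. The partner `O=CCc1ccoc1` is the same in both.

The group that varies sits on C3. No new bond forms at C3. C3 is joined to C1 and to C5. C1 takes the new bond to O9. C2 takes the new bond to C4. A ring of six atoms closes. C4-O9, C1-C3 and C2-C5 drop to single bonds, and C5-C3 rises to a double bond. So the group stands right next to C1, a reacting carbon. I have my map.

What should the group do? The forecaster reasoned that the barrier would hang on how much density the diene can push toward the carbonyl carbon C4. It reasoned that the ethyl group would raise the diene's filled orbital. The forecaster expected the formyl group to drain density from the diene and make it a poorer nucleophile. The forecaster supposed that this group should also give up some conjugation as the new bonds form, which is probably mistaken, since the group stays conjugated with a double bond, first C1-C3 and then C5-C3. The forecaster expected the ethyl member to have the clearly lower barrier. The forecaster guessed a size for the gap as well.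

The setting, unless another is named: electronic energy, ωB97M-V/def2-TZVP//B3LYP-D3(BJ)/def2-SVP, the gas phase, with a barrier measured from the separated molecules. The blind forecast that the ethyl member would have the lower barrier does not hold: the barrier in electronic energy above the separated molecules at ωB97M-V/def2-TZVP//B3LYP-D3(BJ)/def2-SVP in the gas phase for the ethyl member, 25.7 kcal/mol, is higher than that for the formyl member, 21.4 kcal/mol. As to the size of the difference, the blind forecast of 3.0 kcal/mol for the gap by which the ethyl member would lie below the other, both barriers taken in electronic energy above the separated molecules at ωB97M-V/def2-TZVP//B3LYP-D3(BJ)/def2-SVP in the gas phase, came out 7.3 kcal/mol too large. For the pair, the barrier in electronic energy above the separated molecules at ωB97M-V/def2-TZVP//B3LYP-D3(BJ)/def2-SVP in the gas phase of the formyl member lies 4.3 kcal/mol below that of the ethyl member.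

Now each transition state. The group stands on C3, beside C1. I take C1-O9 to begin with. C1-O9 at the transition state of the formyl member, 1.96 Å, is shorter than that bond at the transition state of the ethyl member, 2.05 Å. Now C2-C4, at the other end of the diene. C2-C4 at the transition state of the formyl member, 2.10 Å, is longer than that bond at the transition state of the ethyl member, 2.03 Å.

I turn from distances to bond orders. The bond orders are of Wiberg's kind, in the IAO basis, at B3LYP-D3(BJ)/def2-SVP. For C1-O9, the share of its change in bond order that C1-O9 has made at the transition state of the ethyl member, 36%, and that at the transition state of the formyl member, 40%, are about the same. For C2-C4, C2-C4 has made 43% of its change in bond order at the transition state of the formyl member, and C2-C4 has made 48% of its change in bond order at the transition state of the ethyl member. Within the formyl member, C2-C4 and C1-O9 are about equally far along at the transition state of the formyl member.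

Where does the saddle point sit on the path? The transition state is central in both members. Where does the step end? The reaction energy in electronic energy between the separate, relaxed molecules of the two sides at ωB97M-V/def2-TZVP//B3LYP-D3(BJ)/def2-SVP in the gas phase for the formyl member, -30.9 kcal/mol, is lower than that for the ethyl member, -28.2 kcal/mol.

Does the barrier go along with the C1-O9 distance at the transition state?

In this pair the lower barrier in electronic energy above the separated molecules at ωB97M-V/def2-TZVP//B3LYP-D3(BJ)/def2-SVP in the gas phase goes with the shorter C1-O9 distance at the transition state.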